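The reactant `C[C:3](=[O:6])[N:1](C(F)F)[Si:7](C)(C)C` carries a difluoromethyl group on N1, and `CC(C)[N:1]([C:3](C)=[O:6])[Si:7](C)(C)C` carries an isopropyl group on the same atom. Both also bear a trimethylsilyl group on N1 through Si7 and an acetyl group through C3, whose oxygen is O6. The difluoromethyl member reacts as drawn in `C[C:3](=[O:6])[N:1](C(F)F)[Si:7](C)(C)C>>C/[C:3]([O:6][Si:7](C)(C)C)=[N:1]\C(F)F`, and the isopropyl member as drawn in `CC(C)[N:1]([C:3](C)=[O:6])[Si:7](C)(C)C>>CC(C)/[N:1]=[C:3](\C)[O:6][Si:7](C)(C)C`. Si7-O6 forms and Si7-N1 breaks, N1-C3 rises to a double bond and C3-O6 drops to a single bond. Silicon passes from N1 to O6. The group that varies therefore stands directly on N1, an atom at one end of the breaking bond.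

From these structures one would expect the two fluorines to draw electron density out of N1. The forecaster reasoned that a less electron-rich nitrogen would hold silicon less firmly. It reasoned that Si7-N1 would then cost less to break. The forecaster thought that drawing away the lone pair on N1 would leave the reactant less stabilised. It expected the product to be comparatively favoured and the barrier to go down with it. The forecaster assumed that the mildly donating isopropyl group would strengthen Si7-N1 and keep the amide stabilised. It reasoned that the shift would be harder there. The forecaster concluded that the difluoromethyl member would have the lower barrier, and it guessed how wide the gap would be.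

The level is ωB97M-V/def2-TZVP//B3LYP-D3(BJ)/def2-SVP in the gas phase and the energies are given in electronic energy, unless something else is named; a barrier is counted from the reactant at its lowest located minimum. On the order of the two members, the blind forecast that the difluoromethyl member would have the lower barrier does not hold: the barrier in electronic energy above the reactant at its lowest located minimum at ωB97M-V/def2-TZVP//B3LYP-D3(BJ)/def2-SVP in the gas phase for the isopropyl member, 12.1 kcal/mol, is lower than that for the difluoromethyl member, 16.2 kcal/mol. The blind forecast of 2.5 kcal/mol for the gap by which the difluoromethyl member would lie below the other, both barriers taken in electronic energy above the reactant at its lowest located minimum at ωB97M-V/def2-TZVP//B3LYP-D3(BJ)/def2-SVP in the gas phase, came out 6.6 kcal/mol too large. In the calculation, the barrier in electronic energy above the reactant at its lowest located minimum at ωB97M-V/def2-TZVP//B3LYP-D3(BJ)/def2-SVP in the gas phase of the isopropyl member lies 4.1 kcal/mol below that of the difluoromethyl member.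

Bond orders are Wiberg bond orders in the IAO basis, at B3LYP-D3(BJ)/def2-SVP. How far have Si7-O6 and Si7-N1 changed at the transition state of each member, and how evenly? The two members are about the same in the mean share of their change in bond order that the two forming and breaking bonds have made, the share of its change in bond order that Si7-O6 has made, the share of its change in bond order that Si7-N1 has made and the synchronicity, all at the transition state. As for the position on the path, the transition state is central in both members. Where does each step end? The reaction energy in electronic energy between the separate, relaxed molecules of the two sides at ωB97M-V/def2-TZVP//B3LYP-D3(BJ)/def2-SVP in the gas phase for the difluoromethyl member, 1.1 kcal/mol, is higher than that for the isopropyl member, -1.7 kcal/mol. At this level, the guess that the product of the difluoromethyl member would be comparatively favoured does not hold. For the energies of the geometry level itself, the barrier in electronic energy above the reactant at its lowest located minimum at B3LYP-D3(BJ)/def2-SVP in the gas phase for the difluoromethyl member, 18.3 kcal/mol, is higher than that for the isopropyl member, 14.7 kcal/mol.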